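In `CC1(CC#N)CC[C:2](=[O+:5][O-:4])[CH2:3]C1>>C[C@]1(CC#N)CC[C:2]([O:5][OH:4])=[CH:3]C1` I have two bonds to account for: H3-C3 breaks and H3-O4 forms. I start with the left side. The ring has six carbons. The ring carbon across from C2 bears a methyl group and a cyanomethyl group, and I leave those alone. C2 is doubly bonded to O5, O5 carries a formal plus charge, and O4 at the end of the chain carries a formal minus charge. C3 is the ring carbon next to C2, and H3 is bonded to it.

Now the right side. The former H3 is on O4, and neither O5 nor O4 carries a formal charge. The drawing needs two further changes: C2-O5 drops to a single bond and C3-C2 rises to a double bond. That accounts for every change I can read off the drawing.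

As drawn, from left to right, this step is a 1,4-shift of a hydrogen from the syn alkyl group of a carbonyl oxide to its end oxygen.

Now I need numbers. The saddle point and the minima on both sides were optimised at B3LYP-D3(BJ)/def2-SVP, and every other level here is a single point on those structures. I fix the convention for the energies: the setting, unless another is named: electronic energy, B3LYP-D3(BJ)/def2-SVP, the gas phase, with a barrier measured from the reactant at its lowest located minimum. How high is the barrier at the level of the geometry? What does each other level give for this same saddle point? And what size does each shift have?

Moving H3 from C3 to O4 means crossing a 14.3 kcal/mol barrier at B3LYP-D3(BJ)/def2-SVP in the gas phase, in electronic energy, above the reactant at its lowest located minimum. I keep the basis set and change the functional. The first single point gives a 12.5 kcal/mol barrier at PBE0-D3(BJ)/def2-SVP//B3LYP-D3(BJ)/def2-SVP in the gas phase, in electronic energy, above the reactant at its lowest located minimum. Next I take a 14.3 kcal/mol barrier at ωB97X-D/def2-SVP//B3LYP-D3(BJ)/def2-SVP in the gas phase, in electronic energy, above the reactant at its lowest located minimum. Two further levels carry other basis sets. One of them yields a 15.8 kcal/mol barrier at M06-2X/6-31G(d)//B3LYP-D3(BJ)/def2-SVP in the gas phase, in electronic energy, above the reactant at its lowest located minimum. The other yields a 14.1 kcal/mol barrier at ωB97M-V/def2-TZVP//B3LYP-D3(BJ)/def2-SVP in the gas phase, in electronic energy, above the reactant at its lowest located minimum.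

Now the end of the step, with the former H3 on O4 and the ring double bond in place. What energy separates the two minima? I begin again with the level of the geometry, which has a -20.2 kcal/mol reaction energy at B3LYP-D3(BJ)/def2-SVP in the gas phase, in electronic energy, between the reactant and the product, each at its lowest located minimum. In the same order of levels, I write down a -20.8 kcal/mol reaction energy at PBE0-D3(BJ)/def2-SVP//B3LYP-D3(BJ)/def2-SVP in the gas phase, in electronic energy, between the reactant and the product, each at its lowest located minimum. Next stands a -21.3 kcal/mol reaction energy at ωB97X-D/def2-SVP//B3LYP-D3(BJ)/def2-SVP in the gas phase, in electronic energy, between the reactant and the product, each at its lowest located minimum. For the two levels with other basis sets, I note a -22.4 kcal/mol reaction energy at M06-2X/6-31G(d)//B3LYP-D3(BJ)/def2-SVP in the gas phase, in electronic energy, between the reactant and the product, each at its lowest located minimum. The remaining one has a -22.7 kcal/mol reaction energy at ωB97M-V/def2-TZVP//B3LYP-D3(BJ)/def2-SVP in the gas phase, in electronic energy, between the reactant and the product, each at its lowest located minimum.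

Back to the barrier, and I take each shift against the level of the geometry, in the order I used above. I begin with this one: in electronic energy in the gas phase, the change from B3LYP-D3(BJ)/def2-SVP to PBE0-D3(BJ)/def2-SVP//B3LYP-D3(BJ)/def2-SVP lowers the barrier, counted from the reactant at its lowest located minimum, by 1.8 kcal/mol. Next, in electronic energy in the gas phase, the change from B3LYP-D3(BJ)/def2-SVP to ωB97X-D/def2-SVP//B3LYP-D3(BJ)/def2-SVP moves the barrier, counted from the reactant at its lowest located minimum, by 0.0 kcal/mol: the two values count as about the same. I turn to the other basis sets: in electronic energy in the gas phase, the change from B3LYP-D3(BJ)/def2-SVP to M06-2X/6-31G(d)//B3LYP-D3(BJ)/def2-SVP raises the barrier, counted from the reactant at its lowest located minimum, by 1.5 kcal/mol. And finally, in electronic energy in the gas phase, the change from B3LYP-D3(BJ)/def2-SVP to ωB97M-V/def2-TZVP//B3LYP-D3(BJ)/def2-SVP moves the barrier, counted from the reactant at its lowest located minimum, by 0.2 kcal/mol: the two values count as about the same.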